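`CC(C)[C:5]1=[CH:2][C:4](=O)[C@@H:8]1C#N`

Notes to self, for rereading later. The bonds to track are C4-C8, C4-C2, C5-C8 and C2-C5, in this reaction: `CC(C)[C:5]1=[CH:2][C:4](=O)[C@@H:8]1C#N>>CC(C)/[C:5]([CH:2]=[C:4]=O)=[CH:8]\C#N`. C4-C8 breaks. C4-C2 rises to a double bond, C5-C8 rises to a double bond, and C2-C5 drops to a single bond. One bond is cut, and no new bond forms between atoms that were apart.

Now the left side, atom by atom. The reactant is a four-membered ring. Going round it: C5 to C2 by the double bond, C2 to C4, C4 to C8, and C8 back to C5. C5 carries the isopropyl group, C2 one hydrogen, C4 the carbonyl oxygen, and C8 the cyano group and one hydrogen. C8 is the one stereocentre drawn on the left.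

The right side has no ring. A chain runs from C4 through C2 and C5 to C8. C4 has two double bonds, one to oxygen and one to C2. The isopropyl group is on C5 and the cyano group on C8, on both sides of the arrow.

As drawn, from left to right, this step is an electrocyclic ring opening of a cyclobutenone to a vinylketene.

Open questions for this step. How high is the barrier? Where along the path does the transition state lie? Does the path have a single stage? How do its two ends compare in energy?

Conventions, to keep straight from here on: barriers are counted from the minimum at the reactant end of the path; unless something else is named they are given in electronic energy, in the gas phase, at B3LYP-D3(BJ)/def2-SVP. Also, by bond order is meant the Wiberg bond order in the IAO basis, by charge the IAO charge.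

The bond to watch along the way is C4-C8, the one that breaks. Where do C4 and C8 stand on the climb? At 1% of the stretch of the path in which the bonds change the electronic energy at B3LYP-D3(BJ)/def2-SVP in the gas phase is 6.7 kcal/mol above the minimum at the reactant end of the path, with C4-C8 at 1.67 Å (bond order 0.81).

Next, the bond that breaks again: at what point of the stretch is it through the middle of its change? C4-C8 is half changed at 53% of the stretch of the path in which the bonds change.

Now the top of the path. Where is it? The transition state lies at 58% of that stretch. And what does the gap between C4 and C8 look like up there? At 58% of the stretch of the path in which the bonds change the electronic energy at B3LYP-D3(BJ)/def2-SVP in the gas phase is 17.6 kcal/mol above the minimum at the reactant end of the path, with C4-C8 at 2.12 Å (bond order 0.39).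

How high is that top? The step carries a barrier in electronic energy above the minimum at the reactant end of the path at B3LYP-D3(BJ)/def2-SVP in the gas phase that comes to 17.6 kcal/mol, and next to it stands a barrier in electronic energy above the minimum at the reactant end of the path at ωB97M-V/def2-TZVP//B3LYP-D3(BJ)/def2-SVP in the gas phase that comes to 21.7 kcal/mol.

What kind of saddle point is this, going by the bonds? Judged by how far the bond changes have come, the transition state is central. And the shape of the whole path? The path has a single stage.

Then the gap between C4 and C8 on the other side of the saddle point: at 76% of the stretch of the path in which the bonds change the electronic energy at B3LYP-D3(BJ)/def2-SVP in the gas phase is 14.5 kcal/mol above the minimum at the reactant end of the path, with C4-C8 at 2.28 Å (bond order 0.21). At 76% of that stretch the path is not yet at its end: the energy there lies 19.9 kcal/mol above the minimum at the product end of the path. The step comes with a reaction energy of -5.4 kcal/mol in electronic energy between the minima at the two ends of the path at B3LYP-D3(BJ)/def2-SVP in the gas phase.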